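In `C[n:5]1[n:7][n:6][c:3](-c2ccc([N+](=O)[O-])cc2)[n:4]1>>C[N-:5][N+:4]#[C:3]c1ccc([N+](=O)[O-])cc1.[N:7]#[N:6]`, read from left to right, two bonds have to be broken and no new bond is made: the two are C3-N6 and N5-N7. As drawn, from left to right, this step is a loss of dinitrogen from a 2,5-disubstituted tetrazole to a nitrile imine.

The reactant `C[n:5]1[n:7][n:6][c:3](-c2ccc([N+](=O)[O-])cc2)[n:4]1` is a five-membered ring of four nitrogens and one carbon. Walking round it from the nitrogen that bears the methyl group gives N5, N7, N6, C3 and N4, and N4 is bonded back to N5. The one ring carbon, C3, therefore has N6 on one side and N4 on the other, while N5 has N7 on one side and N4 on the other. N6 and N7 are bonded to each other, and the two bonds to be broken, C3-N6 and N5-N7, are the ring bonds that flank this pair. With both broken, the pair leaves the ring as the dinitrogen `N#N`. The other three ring atoms, C3, N4 and N5, stay joined as an open chain in the nitrile imine `C[N-][N+]#Cc1ccc([N+](=O)[O-])cc1`.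

Two further bonds change in order while their atoms stay bonded. As drawn on the product side, N7-N6 is the triple bond of the dinitrogen, and C3-N4 is a triple bond in the chain. In that chain N4 carries a formal positive charge and N5 a formal negative charge, and the ring of the reactant as drawn carries no formal charge on any of its atoms.

The substituents stand at two of the reacting atoms and stay there from left to right. The methyl group sits on N5, the atom with the formal negative charge in the nitrile imine. The group on C3 is a benzene ring with a nitro group para to the ring carbon that is bonded to C3, and this whole group remains on C3 in the product. N4, N6 and N7 bear no substituent. Each of the two breaking bonds therefore joins a substituted ring atom to a bare atom of the departing pair: C3-N6 has the aryl-bearing carbon at one end, and N5-N7 has the methyl-bearing nitrogen at one end. The step has one molecule on the left and two on the right.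

A bond's progress is the share made of its change in Wiberg bond order from end to end of the path; the energies, electronic, in the gas phase, at B3LYP-D3(BJ)/def2-SVP, count from the minimum at the reactant end of the path. 44.0 kcal/mol up to the saddle point, +24.9 kcal/mol from end to end of the path. The saddle point has C3-N6 at 1.83 Å (bond order 0.49) and N5-N7 at 2.21 Å (bond order 0.29). At the saddle point the two breaking bonds have come 71% of their way on the mean; its class, 74 steps computed alike, has a median of 68%, with eight of ten from 67% to 71%: this step lies at the upper edge of that span, within a point of its end. Up to a reaction energy of +20.4 kcal/mol, their median, these steps make up the less uphill half, with saddle points at a median of 68%; the other half at 69%: within a point of each other: in this class the two halves do not part; this step is of the more uphill half. Three classes computed alike, in the order of their median reaction energies, each with that median and with the median of how far the bonds have come at its saddle points: 273 steps of the kind a 1,3-dipolar cycloaddition of a nitrile imine to an alkene: -56.0 kcal/mol, 23%; 165 steps of the kind a hetero-Diels-Alder reaction of a heterodiene with an alkene: -29.0 kcal/mol, 35%; this step's own class, 74 steps: +20.4 kcal/mol, 68%. Within 3 points of the median of this step's class: there lie eight of ten or more of its steps, and so much a next step of the class has to allow for.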